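Problem. The reaction is `CC(=O)N/C=[C:8](/C)[CH:7](O)[NH2:6]>>O[C-:7]=[NH2+:6].CC(=O)N/C=[CH:8]/C`. One molecule gives two: an amino- and hydroxy-substituted one-carbon fragment and an enamide. How high is the barrier, and what is the reaction energy? Barriers are counted from the reactant as the data set optimised it on its own; unless something else is named they are given in electronic energy, in the gas phase, at B3LYP-D3/TZVP. The saddle point and the energies, at B3LYP-D3/TZVP, come from the RGD1 data set, which assigned the saddle point to this reaction with a trained classifier and reports no path followed from it at a DFT level; ours, on the data set's geometries, are the bond orders and charges, at B3LYP-D3(BJ)/def2-SVP.

Solution. The structures come first. In the reactant C7 carries four different partners: a hydroxy group, the amino nitrogen N6, the hydrogen H7 and the alkene carbon C8. C8 in turn bears a methyl group and is doubly bonded to the carbon that holds the acetamide nitrogen. In the products C7 keeps only its oxygen and N6, and it is drawn with a negative formal charge next to a positively charged N6. The enamide keeps its double bond, and C8 now holds the former H7 at the place where C7 stood. Three bonds therefore change as drawn. C7-C8 breaks. C7-H7 breaks. C8-H7 forms. The atoms C7, C8 and H7 make up a ring of three atoms at the saddle point, with H7 bound to C7 in the reactant and to C8 in the product.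

Several questions are open. Where do the three atoms stand at the saddle point? The calculation gives 1.74 Å for C8-H7 and 1.13 Å for C7-H7 and 2.47 Å for C7-C8 at the transition state. On the two bonds to hydrogen, C7-H7 at the transition state, 1.13 Å, is shorter than C8-H7, 1.74 Å.

How much bonding do these distances carry? For what follows, bond orders are Wiberg bond orders in the IAO basis and charges are IAO charges, at B3LYP-D3(BJ)/def2-SVP on the data set's geometries. The calculation finds that the bond order of C7-H7 at the transition state, 0.77, is larger than that of C7-C8, 0.44, and beside these stands C8-H7 with a bond order of 0.15 at the transition state. Set against reactant and product, how far has each bond changed? For the carbon-carbon bond, C7-C8 stands at 55% of its change in bond order at the transition state. For the two bonds to hydrogen, C8-H7 stands at 16% of its change in bond order, and C7-H7 stands at 16% of its change in bond order. The comparison with the carbon-carbon bond is then direct: at the transition state, C8-H7 is less advanced than C7-C8, and at the transition state, C7-C8 is further along than C7-H7. As one figure for the unevenness, the calculation gives a synchronicity of 0.55 at the transition state.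

What happens at the fragment that departs? The products draw a double bond between C7 and N6 where the reactant has a single one. At the saddle point the calculation shows C7-N6 with a bond order of 1.30 at the transition state. How is the charge spread over the three-atom ring? The calculation gives C7 with a charge of 0.15 e, H7 with a charge of 0.19 e and C8 with a charge of -0.29 e.

Where does the saddle point lie between the two sides as a whole? The calculation finds that on average the three forming and breaking bonds stand at 29% of their change in bond order, and the transition state is early.

How high is the climb? The calculation gives a 78.3 kcal/mol barrier in electronic energy at B3LYP-D3/TZVP in the gas phase (above the reactant as the data set optimised it on its own). What do the two products cost against the reactant? The result is a reaction energy of 42.5 kcal/mol in electronic energy at B3LYP-D3/TZVP in the gas phase (between the molecules of the two sides, each as the data set optimised it on its own). What remains for the way back? The calculation gives a reverse barrier in electronic energy at B3LYP-D3/TZVP in the gas phase (above the separate products, each as the data set optimised it on its own) that comes to 35.8 kcal/mol.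

Answer: a barrier of 78.3 kcal/mol in electronic energy at B3LYP-D3/TZVP in the gas phase (above the reactant as the data set optimised it on its own); a reaction energy of 42.5 kcal/mol in electronic energy at B3LYP-D3/TZVP in the gas phase (between the molecules of the two sides, each as the data set optimised it on its own).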